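Student: How high does the calculation put the barrier for this fragmentation, and how did a forecast from the drawn structures alone compare?

Tutor: Begin with what the forecaster could see. It had the reactant `C[C:8](=[CH2:2])[NH:1]C[C:7](NN)=[CH2:3]`, the two products `NN[C:7]1([CH3:3])C[NH:1]1` and `C[C:8]#[CH:2]`, and the list of bonds that change. It had the level and the medium. It had no number of the calculation.

The drawings themselves say this. N1 is bonded to C8 in the reactant and to C7 in the three-membered ring of the product. N1-C8 breaks and N1-C7 forms. H2 sits on C2 in the reactant and on C3 in the product. C2-H2 breaks and C3-H2 forms. The six reacting atoms make up a ring at the transition state.

Now the forecaster's reasoning. The forecaster reasoned that a vinylic bond from carbon to hydrogen is strong. It reasoned that the bond from nitrogen to the vinylic carbon has some conjugation behind it, so that neither bond should part easily. The forecaster thought that the small ring of the product would be costly and that two pi bonds would have to be reorganised at once. The forecaster judged the six-centre arrangement geometrically awkward. It thought that the hydrazinyl group and the methyl group would give some help. From these costs the forecaster expected a very high barrier. The forecaster concluded that the change should be uphill, so that the transition state should be late. It therefore expected the bond from C2 to H2 to be stretched well past its normal value, and it expected the bond from N1 to C8 to be largely broken.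

Then the calculation, geometry before energy. The saddle point shows 1.21 Å for C3-H2 and 2.30 Å for N1-C7 and 1.62 Å for C2-H2 and 2.17 Å for N1-C8 at the transition state. For what follows, by bond order is meant the Wiberg bond order in the IAO basis, by charge the IAO charge, at B3LYP-D3(BJ)/def2-SVP on the data set's geometries. On how far the two forming bonds have come: C3-H2 has made 68% of its change in bond order at the transition state, and N1-C7 has made 29% of its change in bond order. On the two breaking bonds: C2-H2 has made 74% of its change in bond order, and N1-C8 has made 67% of its change in bond order. Over all four, on average the four forming and breaking bonds stand at 60% of their change in bond order.

The question of height comes next, and it needs a convention: what follows is electronic energy at B3LYP-D3/TZVP in the gas phase wherever nothing else is named, with each barrier counted from the reactant as the data set optimised it on its own. Bond orders and charges are ours, at B3LYP-D3(BJ)/def2-SVP on the geometries of the RGD1 data set; the energies are that set's own, at B3LYP-D3/TZVP; the set assigned the saddle point to this reaction with a trained classifier, and it reports no path followed from it at a DFT level. The calculation gives a 97.8 kcal/mol barrier in electronic energy at B3LYP-D3/TZVP in the gas phase (above the reactant as the data set optimised it on its own). Between the two sides it gives a reaction energy in electronic energy at B3LYP-D3/TZVP in the gas phase (between the molecules of the two sides, each as the data set optimised it on its own) that comes to 51.4 kcal/mol. For the way back it gives a 46.4 kcal/mol reverse barrier in electronic energy at B3LYP-D3/TZVP in the gas phase (above the separate products, each as the data set optimised it on its own).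

Now the verdicts, item by item. On the barrier: the blind forecast of 68.0 kcal/mol for the barrier in electronic energy at B3LYP-D3/TZVP in the gas phase (above the reactant as the data set optimised it on its own) came out 29.8 kcal/mol too low. On the look of the transition state: the blind forecast that the transition state would be late does not hold: this is a central transition state. On the bond to hydrogen that breaks: the blind forecast of 1.45 Å for C2-H2 at the transition state came out 0.17 Å too short. On the bond from nitrogen that breaks: the forecast of 2.05 Å for N1-C8 came out 0.12 Å too short, which counts as a hit.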